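`C/[CH:9]=[CH:7]\[C:2](N)=[CH2:6]`

Two groups to note on the reacting atoms: an amino group on C2 and a methyl group on C9, with C7 between those two carbons and C6 at the far end of the chain. The step as drawn: `C/[CH:9]=[CH:7]\[C:2](N)=[CH2:6]>>C[CH:9]1[CH2:6][C:2](N)=[CH:7]1`. A carbon-carbon bond forms, a carbon-carbon single bond becomes a double bond and two carbon-carbon double bonds become single bonds: this pattern the step shares with the other members of its class, steps that start from one molecule, all from a public data set, all recomputed alike. The sorting looks at the changing bonds and at which of them share an atom, at nothing beyond in the molecule; the members hold up to 10 non-hydrogen atoms. The reactant is an open-chain conjugated diene. C6 is a terminal methylene carbon, doubly bonded to C2; C2 is singly bonded to C7; C7 is doubly bonded to C9. That last double bond is drawn cis, with the methyl group and C2 on the same side. The two ends of the diene, C6 and C9, are the carbons that join: C9-C6 forms. C2-C6 drops to a single bond, C7-C9 drops to a single bond, and C2-C7 rises to a double bond. At the saddle point the reacting atoms form a ring of four atoms. The product is a cyclobutene, a four-membered carbon ring: C2 bears the amino group, C7 one hydrogen, C6 two hydrogens, and C9, now a saturated ring carbon, the methyl group and one hydrogen. On geometries from B3LYP-D3(BJ)/def2-SVP throughout: electronic energies in the gas phase, with barriers from the minimum at the reactant end of the path. At M06-2X/def2-TZVP this step's barrier is 47.6 kcal/mol, at ωB97M-V/def2-TZVP 46.3 kcal/mol: a move by -1.3 kcal/mol. The 388 steps of its class computed alike show -1.5 kcal/mol in the median for that change, eight of ten between -1.9 kcal/mol and -1.1 kcal/mol: this step lies inside that span. An estimate for a next step of the class computed alike: its barrier at M06-2X/def2-TZVP and the class's median on top, 0.4 kcal/mol either way, for the barrier at ωB97M-V/def2-TZVP; eight of ten or more of the counted steps bear that out. Left as it stands, this step's 47.6 kcal/mol at M06-2X/def2-TZVP lies 1.3 kcal/mol from its barrier at ωB97M-V/def2-TZVP; with the median added the sum reads 46.1 kcal/mol and misses by 0.2 kcal/mol: within the allowance. This step is one of the 388 steps counted.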